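`O=[CH:4][N:7]1CC(O)[CH2:8]1`

C4-H8 has to be made, and C8-H8 and N7-C4 have to be broken, in `O=[CH:4][N:7]1CC(O)[CH2:8]1>>O=[CH2:4].O[C@@H]1C[N:7]=[CH:8]1`. The steps of its class are taken from two public data sets and computed anew: those in which the same pattern of bonds between the same elements forms, breaks and changes in order. The reactant, `O=[CH:4][N:7]1CC(O)[CH2:8]1`, is an azetidine whose ring nitrogen N7 carries a formyl group: N7 is bonded to the formyl carbon C4, to the ring carbon C8 and to a second ring methylene carbon. The ring holds four atoms. The remaining ring carbon bears a hydroxyl group and stands between C8 and the other methylene carbon; it carries no label, and none of its bonds changes. C4 bears a doubly bonded oxygen and one hydrogen, and its bond to N7 is the amide bond of the molecule. C8 is a methylene carbon with two hydrogens, and H8 is the one of them that passes to C4. No formal charge stands on any atom of the reactant or of either product.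

In the step, C8-H8 breaks and C4-H8 forms. N7-C4 breaks in the same step, and C8-N7 rises to a double bond. At the saddle point C4, H8, C8 and N7 make up a ring of four atoms. Two molecules come out of the one reactant. One is formaldehyde, `[CH2:4]=O`, in which C4 bears two hydrogens, the former H8 among them, beside its oxygen. The other is `O[C@H]1[CH:8]=[N:7]C1`, a four-membered cyclic imine in which C8 bears one hydrogen and a double bond to N7, and N7 bears nothing outside the ring. The carbon with the hydroxyl group is drawn there with a defined configuration.

Electronic energies in the gas phase, barriers from the minimum at the reactant end of the path; both levels on geometries from B3LYP-D3(BJ)/def2-SVP. From B3LYP/def2-SVP to B3LYP-D3(BJ)/def2-SVP this step's barrier goes from 93.7 kcal/mol to 93.1 kcal/mol: by -0.6 kcal/mol. Over 86 steps of the class, computed alike, that change has a median of -0.3 kcal/mol; its middle eight tenths run from -0.7 kcal/mol to +0.2 kcal/mol: this step lies inside that span. A small median move, -0.3 kcal/mol: what counts on a next step of this class computed alike is the allowance, 0.5 kcal/mol around the barrier at B3LYP/def2-SVP with the median added: it held in eight of ten or more of these steps. For this step the sum is 93.4 kcal/mol and the barrier at B3LYP-D3(BJ)/def2-SVP 93.1 kcal/mol: 0.3 kcal/mol apart, within the allowance; without the median added the miss is 0.6 kcal/mol; this step is one of the 86 steps counted.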